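`COc1cccc(-c2ccc[n:8]c2)c1.[CH2:6]1[O:9][O:4]1`

The nitrogen N8 is the ring nitrogen of a pyridine, and the ring carbon next but one to it carries a phenyl ring with a methoxy group in the meta position. Its partner is a three-membered ring of one carbon and two oxygens, with two hydrogens on the carbon. The reaction as drawn is `COc1cccc(-c2ccc[n:8]c2)c1.[CH2:6]1[O:9][O:4]1>>COc1cccc(-c2ccc[n+:8]([O-:9])c2)c1.[CH2:6]=[O:4]`. As drawn, from left to right, this step is an oxidation of a pyridine at nitrogen to its N-oxide by a dioxirane. N8-O9 forms, O9-O4 breaks, O9-C6 breaks, and O4-C6 rises to a double bond.

The forecaster reasoned that the lone pair on N8 would attack O9. It judged the pyridine nitrogen to be a moderately good nucleophile. It reasoned that the meta methoxy group would change little at the nitrogen. It mistakenly thought the parent dioxirane the most electrophilic member of its family, whereas fluorinated members such as difluorodioxirane are more electrophilic. The forecaster assumed that electron flow from the lone pair into the oxygen-oxygen antibonding orbital would be efficient. These points should make the climb to the saddle point an easy one. For the whole step, the forecaster expected a driving force from the loss of the weak oxygen-oxygen bond and from the new carbon-oxygen double bond. It judged the new nitrogen-oxygen bond to be only moderately strong. The forecaster concluded that the step should be clearly downhill without being extreme.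

How high is the saddle point? Unless the sentence names something else, read every energy as electronic energy at ωB97M-V/def2-TZVP on geometries from B3LYP-D3(BJ)/def2-SVP in the gas phase and every barrier as measured from the separated molecules. The calculation gives a barrier of 20.2 kcal/mol above the separated molecules, in electronic energy at ωB97M-V/def2-TZVP//B3LYP-D3(BJ)/def2-SVP in the gas phase. The blind forecast of 8.0 kcal/mol for the barrier in electronic energy above the separated molecules at ωB97M-V/def2-TZVP//B3LYP-D3(BJ)/def2-SVP in the gas phase lies 12.2 kcal/mol under the calculated value.

The count can also start at the reactant end of the path, where the two partners lie together as a complex. From that zero the same saddle point has a barrier of 24.9 kcal/mol above the complex of the two partners, in electronic energy at ωB97M-V/def2-TZVP//B3LYP-D3(BJ)/def2-SVP in the gas phase. For the gap between the two starting points, counted from the complex of the two partners the barrier in electronic energy at B3LYP-D3(BJ)/def2-SVP in the gas phase is 6.8 kcal/mol higher than counted from the separated molecules. The depth of the complex is no sharp number here: in a double-zeta basis close partners borrow each other's basis functions, and that lowers both the complex and the transition state by a few kcal/mol against the separated molecules. The geometries can stay fixed while the level of theory changes.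

Side by side, the barrier in electronic energy above the separated molecules in the gas phase, always with the saddle point and the minima on both sides as optimised at B3LYP-D3(BJ)/def2-SVP, comes to 9.4 kcal/mol at B3LYP-D3(BJ)/def2-SVP, 9.6 kcal/mol at B3LYP-D3(BJ)/def2-TZVP, 18.9 kcal/mol at ωB97X-D/def2-TZVP and 20.2 kcal/mol at ωB97M-V/def2-TZVP. With B3LYP-D3(BJ)/def2-SVP as the reference, B3LYP-D3(BJ)/def2-TZVP//B3LYP-D3(BJ)/def2-SVP moves the barrier, counted from the separated molecules, by no more than 0.2 kcal/mol, in electronic energy in the gas phase: the two values count as about the same. With B3LYP-D3(BJ)/def2-SVP as the reference, ωB97X-D/def2-TZVP//B3LYP-D3(BJ)/def2-SVP gives a barrier, counted from the separated molecules, that is 9.5 kcal/mol higher, in electronic energy in the gas phase.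

Continuum solvent enters last. Going from the gas phase to a conductor-like polarizable continuum model of acetonitrile at B3LYP-D3(BJ)/def2-SVP, in electronic energy, lowers the barrier, counted from the separated molecules, by 8.7 kcal/mol; going from the gas phase to the SMD (solvation model based on density) continuum model of acetonitrile at B3LYP-D3(BJ)/def2-SVP, in electronic energy, lowers the barrier, counted from the separated molecules, by 6.5 kcal/mol. Going from the gas phase to a conductor-like polarizable continuum model of toluene at B3LYP-D3(BJ)/def2-SVP, in electronic energy, lowers the barrier, counted from the separated molecules, by 4.5 kcal/mol; going from the gas phase to the SMD (solvation model based on density) continuum model of toluene at B3LYP-D3(BJ)/def2-SVP, in electronic energy, lowers the barrier, counted from the separated molecules, by 3.7 kcal/mol.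

The path ends at the N-oxide and formaldehyde. The step has a reaction energy of -29.9 kcal/mol between the minima at the two ends of the path, in electronic energy at ωB97M-V/def2-TZVP//B3LYP-D3(BJ)/def2-SVP in the gas phase. The geometry optimisation gives a reaction energy of -36.4 kcal/mol between the minima at the two ends of the path, in electronic energy at B3LYP-D3(BJ)/def2-SVP in the gas phase. The products show a reaction energy of -27.6 kcal/mol between the separate, relaxed molecules of the two sides, in electronic energy at ωB97M-V/def2-TZVP//B3LYP-D3(BJ)/def2-SVP in the gas phase. The blind forecast of -43.0 kcal/mol for the reaction energy in electronic energy between the separate, relaxed molecules of the two sides at ωB97M-V/def2-TZVP//B3LYP-D3(BJ)/def2-SVP in the gas phase lies 15.4 kcal/mol under the calculated value.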